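Let us put `[H]/N=C(/C)[CH2:4][CH:8](C)/[N:9]=[N:6]\[H]` on the board and read what sits around the reacting atoms. C4 is a methylene carbon; one of its hydrogens is H4, and its other neighbour is the imine carbon, which carries a methyl group. C8 is joined to C4, carries a methyl group of its own, and holds the diazene unit through N9. N9 is doubly bonded to N6, and N6 carries H6. On the product side we draw `[H]/N=C(C)\C=C\C`, `[H][H]` and `N#N`.

Now the bookkeeping. C4-H4 breaks, N6-H6 breaks and C8-N9 breaks, while H6-H4 forms. C8-C4 rises to a double bond, and it stands next to the imine in the product. N9-N6 rises to a triple bond, and the two nitrogens leave as dinitrogen. If we trace H4, C4, C8, N9, N6 and H6 round, we have a ring of six atoms.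

What would one say from the structures alone? The forecaster reasoned that a ring of this pericyclic kind offers no intermediate, so that the path should run in a single stage. It expected the release of dinitrogen to make the step strongly exothermic, and it reasoned that the transition state should therefore lie early. The forecaster thought the bond from nitrogen to hydrogen in a diazene weak, so that N6-H6 should change before C4-H4. For the barrier, the forecaster reasoned that the neighbouring imine would ease the loosening of C4-H4, and it expected the dinitrogen driving force to place the value at the bottom of the range usual for such cleavages.

Let us walk the path and look. Two conventions come with us: the bond orders are of Wiberg's kind, in the IAO basis, and what follows is electronic energy at B3LYP-D3(BJ)/def2-SVP in the gas phase wherever nothing else is named, with each barrier counted from the minimum at the reactant end of the path.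

We stop on the reactant side of the summit and ask where the two hydrogens stand relative to each other, and what length the link from C8 to the diazene has. The calculation gives this stop as follows: 25% into the stretch of the path in which the bonds change, the electronic energy at B3LYP-D3(BJ)/def2-SVP in the gas phase stands at 16.1 kcal/mol above the minimum at the reactant end of the path; H6-H4 is 1.44 Å long (bond order 0.05), C4-H4 is 1.11 Å long (0.85), C8-N9 is 1.87 Å long (0.74), N6-H6 is 1.08 Å long (0.82).

Where is the top? In the calculation the transition state comes at 51% of the stretch of the path in which the bonds change. For the height of that summit the calculation gives a barrier of 27.9 kcal/mol in electronic energy above the minimum at the reactant end of the path at B3LYP-D3(BJ)/def2-SVP in the gas phase. Beside it, on the same geometries, stands a barrier of 35.1 kcal/mol in electronic energy above the minimum at the reactant end of the path at ωB97M-V/def2-TZVP//B3LYP-D3(BJ)/def2-SVP in the gas phase. On the height: the blind forecast of 33.0 kcal/mol for the barrier in electronic energy above the minimum at the reactant end of the path at B3LYP-D3(BJ)/def2-SVP in the gas phase came out 5.1 kcal/mol too high. On the place of the summit: the blind forecast that the transition state would be early does not hold: judged by how far the bond changes have come, the transition state is central.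

What of the two bonds to hydrogen at the summit? The calculation says that N6-H6 and C4-H4 are about equally far along at the transition state. On the sequence: the blind forecast that N6-H6 would change before C4-H4 along the path stays open: the calculation does not settle it.

Next we cross to the product side and look at the same four contacts, above all at the pair of hydrogens and at what still ties them to C4 and N6. There, 75% into the stretch of the path in which the bonds change, the electronic energy at B3LYP-D3(BJ)/def2-SVP in the gas phase stands at 14.2 kcal/mol above the minimum at the reactant end of the path; H6-H4 is 0.80 Å long (bond order 0.80), C4-H4 is 1.70 Å long (0.13), C8-N9 is 2.15 Å long (0.16), N6-H6 is 1.75 Å long (0.10).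

That leaves the overall form of the path, and here the blind forecast that the path would run in one stage holds: the path has a single stage.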